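In the step `Clc1ccc([N+:4]([CH-:6][CH:1]=[CH2:7])=[CH2:2])cc1>>Clc1ccc([N:4]2[CH:6]=[CH:1][CH2:7][CH2:2]2)cc1`, a para-chlorophenyl ring sits on the nitrogen N4 and a vinyl group sits on C6. As drawn, from left to right, this step is a 1,5-electrocyclisation of a C-vinyl azomethine ylide. The molecule on the left-hand side is an open chain with two formal charges: N4 bears the positive charge, and C6, which has one hydrogen, bears the negative charge. N4 stands in a double bond to C2, a methylene end, and in a single bond to C6. C6 is singly bonded to C1, and C1 carries one hydrogen and a double bond to C7, the other methylene end. Each of the two carbons that join, C2 and C7, carries two hydrogens and no other substituent. The molecule on the right-hand side is neutral and is built on a five-membered ring of one nitrogen and four carbons. The new bond is C2-C7, a carbon-carbon single bond that closes this ring. No bond breaks as drawn: N4-C2 drops to a single bond, C1-C7 drops to a single bond, and C6-C1 rises to a double bond. N4 in the product has three single bonds, and the ring double bond stands directly on it, forming an enamine unit. The energies are electronic, in the gas phase; the two levels differ in how the energy is computed, not in the structures: the geometries are those of B3LYP-D3(BJ)/def2-SVP; by reaction energy is meant the difference between the reactant and the product, each at its lowest located minimum. At M06-2X/def2-TZVP this step's reaction energy is -46.4 kcal/mol; at ωB97M-V/def2-TZVP it is -49.1 kcal/mol, a shift of -2.7 kcal/mol. In this class, with 124 steps counted, the same change of level shifts the reaction energy by -3.5 kcal/mol in the median, by -4.4 kcal/mol to -2.1 kcal/mol in eight of ten; this step, one of those counted, lies inside that span. On a further step of the class, its reaction energy at M06-2X/def2-TZVP less 3.5 kcal/mol stands for the one at ωB97M-V/def2-TZVP; 1.4 kcal/mol is the margin, that span's farthest reach from its median; it is the shift's spread that the margin measures: how near either level comes to the true value is another matter. Worked on this step, -46.4 kcal/mol less 3.5 kcal/mol makes -49.9 kcal/mol; the calculation at ωB97M-V/def2-TZVP has -49.1 kcal/mol, a gap of 0.8 kcal/mol, inside the margin.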